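`C[C:4]1=[C:8](OC(F)(F)F)[C@H:7]2CC[C@@H:2]1[C:5]2=[O:9]>>C[C:4]1=[CH:2]CC[CH:7]=[C:8]1OC(F)(F)F.[C-:5]#[O+:9]`

`C[C:4]1=[C:8](c2cccc(F)c2)[C@@H:7]2CC[C@H:2]1[C:5]2=[O:9]>>C[C:4]1=[CH:2]CC[CH:7]=[C:8]1c1cccc(F)c1.[C-:5]#[O+:9]`

The two reactions drawn here belong to one class: read from left to right, each is a cheletropic loss of carbon monoxide from a cyclic ketone to a diene.

What stays the same in the trifluoromethoxy member and the 3-fluorophenyl member is the bicyclic ketone at the centre of each drawing. A six-membered carbon ring holds a double bond between C4 and C8, and C4 carries a methyl group. C2 and C7 stand opposite each other in that ring, each with one hydrogen, and two methylene carbons link them along one side. The ketone carbon C5, double-bonded to O9, spans the ring from C2 to C7 as a one-atom bridge.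

In both reactions, C7-C5 and C2-C5 break, and these two bonds are all that tie C5 to the ring. C5-O9 rises to a triple bond. In the ring, C4-C2 rises to a double bond, C7-C8 rises to a double bond, and C8-C4 drops to a single bond.

One group changes, and it stands on C8. In the trifluoromethoxy member, an oxygen joins C8 to a trifluoromethyl group. In the 3-fluorophenyl member, C8 bears a benzene ring with fluorine at its meta position. C8 is bonded directly to C7, one end of C7-C5, and C4 stands between C8 and C2.

Each reaction gives two products: carbon monoxide and a six-membered ring diene that keeps the methyl group on C4 and the varied group on C8.

Both members' barriers are counted from the reactant at its lowest located minimum; the kind of energy and the level stay the same throughout: electronic energy, at B3LYP-D3(BJ)/def2-SVP; no lower barrier is named where the two lie within 1.0 kcal/mol; both media use one set of geometries, optimised in the gas phase.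

In the gas phase the barrier is 34.4 kcal/mol for the trifluoromethoxy member and 36.5 kcal/mol for the 3-fluorophenyl member, a gap of 2.1 kcal/mol with the trifluoromethoxy member as the lower.

The barriers in a conductor-like polarizable continuum model of acetonitrile are 35.9 kcal/mol for the trifluoromethoxy member and 38.7 kcal/mol for the 3-fluorophenyl member: the two lie 2.8 kcal/mol apart, and the trifluoromethoxy member has the lower barrier.

The trifluoromethoxy member's barrier moves by +1.5 kcal/mol from the gas phase to the conductor-like model of acetonitrile, the 3-fluorophenyl member's by +2.2 kcal/mol: the gap (the 3-fluorophenyl member's barrier less the trifluoromethoxy member's) goes from +2.1 kcal/mol to +2.8 kcal/mol and so moves by 0.7 kcal/mol.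

For the 320 pairs counted in this class, which 264 reactions make up, a barrier's move has a median size of 2.0 kcal/mol, a gap's move one of 0.3 kcal/mol, and eight of ten gaps move by no more than 0.6 kcal/mol; the order that is called in the gas phase, in 131 pairs, stands in the conductor-like model of acetonitrile in 116, is turned round in none and is too close to call in 15; the count takes in this pair too.

When a further pair of the class is taken up, take the gap in the gas phase as the estimate of the gap in the conductor-like model of acetonitrile, usually to within 0.6 kcal/mol; a barrier by itself moves by 2.0 kcal/mol in the median, at least twice as far as a gap (0.3 kcal/mol); none of these numbers says how accurate the continuum model is.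

For this pair the gap's move is 0.7 kcal/mol: beyond the 0.6 kcal/mol that covers eight cases of ten; the pair's order holds: the trifluoromethoxy member has the lower barrier in the gas phase and in the conductor-like model of acetonitrile.

How often such an estimate holds was counted on some computed cases of the class; for further cases it may hold less often.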